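What could the forecaster see, and what was hidden? It saw the drawn reactant `[H]/N=[CH:9]/[O:4]/[CH:1]=[CH:7]/O` and the drawn product `[H]/N=[CH:9]/[CH:7](O)[CH:1]=[O:4]`, the bonds that change, and the method to be used. It saw no number of the calculation.

What do the structures say by themselves? In the reactant C9 is bonded to O4, O4 to C1, and C1 is doubly bonded to C7, which bears a hydroxyl group. In the product C9 is bonded to C7. C9-C7 forms and C9-O4 breaks. C1-O4 rises to a double bond and C1-C7 drops to a single bond. The reacting atoms C9, O4, C1 and C7 make a ring of four atoms at the transition state.

How high did the forecaster think the barrier would be? The forecaster reasoned that a shift through four centres is poorly matched in its orbitals, so it expected a tall barrier. It thought that three things would soften this. The hydroxyl group on C7 was mistakenly thought to make that carbon a good nucleophilic partner for C9; such a π donor instead raises the nucleophilicity of the far alkene carbon, C1. The forecaster argued that the imine nitrogen could take up electron density. It reasoned that O4 would take on carbonyl character in exchange for its bond to C9.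

What did it picture at the transition state? The forecaster expected both partial bonds to be stretched. It judged the carbon-carbon distance by what it thought usual for an imine carbon meeting an enol carbon. The forecaster reasoned that the polar carbon-oxygen bond would be the shorter of the two. It thought making and breaking would be comparably advanced, so it guessed a central transition state.

Whose numbers come next?

The energies are electronic energies at B3LYP-D3/TZVP in the gas phase, each side as the set optimised it: the energies and the saddle point come from the RGD1 data set, which assigned the saddle point to this reaction with a trained classifier and reports no path followed from it at a DFT level. Ours are the bond orders (Wiberg, IAO basis) and the IAO charges, at B3LYP-D3(BJ)/def2-SVP on the set's geometries.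

What does the saddle point look like? The calculation gives 2.09 Å for C9-C7 and 1.80 Å for C9-O4 at the transition state. The bond orders belonging to these distances are a bond order of 0.39 for C9-C7 and a bond order of 0.49 for C9-O4. On the shares of change: C9-C7 has made 40% of its change in bond order, and C9-O4 has made 54% of its change in bond order. On their mean: the two forming and breaking bonds have made 47% of their change in bond order on average. For the two bonds inside the enol ether unit the calculation gives a bond order of 1.46 for C1-O4 and a bond order of 1.31 for C1-C7.

What are the energies? The calculation gives a barrier above the reactant that comes to 59.3 kcal/mol. For the step as a whole it gives a reaction energy of -12.0 kcal/mol. The way back has a 71.3 kcal/mol reverse barrier above the product.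

What became of each item? On the forming bond: the blind forecast of 2.05 Å for C9-C7 at the transition state was 0.04 Å too short, which counts as a hit. On the breaking bond: the forecast of 1.90 Å for C9-O4 was 0.10 Å too long, which counts as a hit. On the position of the saddle point: the blind forecast that the transition state would be central holds: the saddle point is central. On the height: the blind forecast of 39.0 kcal/mol for the barrier was 20.3 kcal/mol too low.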